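`FC(F)(F)[C:2]([CH:4]=[C:1]=[O:3])=[O:5].C[C:7](CC(F)(F)F)=[O:8]>>C[C@:7]1(CC(F)(F)F)[O:5][C:2](C(F)(F)F)=[CH:4][C:1](=[O:3])[O:8]1`

`CC(C)O[C:2](=[O:5])[CH:4]=[C:1]=[O:3].C[C:7](CC(F)(F)F)=[O:8]>>CC(C)O[C:2]1=[CH:4][C:1](=[O:3])[O:8][C@@:7](C)(CC(F)(F)F)[O:5]1`

The two reactions shown share their class: either one, taken from left to right as drawn, is a [4+2] cycloaddition of an alpha-oxoketene with a carbonyl compound to a 1,3-dioxin-4-one.

Both reactions have the same carbonyl compound on the left-hand side: its carbonyl group consists of C7 and O8, and C7 carries a methyl group and a trifluoroethyl group. The other left-hand partner is an alpha-oxoketene with the same reacting chain in both reactions: O5 is double-bonded to C2, C2 is singly bonded to C4, C4 is double-bonded to C1, and C1 is double-bonded to O3. The right-hand side of each reaction is a single molecule built on a six-membered ring. Its ring atoms, in sequence, are C7, O5, C2, C4, C1 and O8. Two bonds form in both reactions, O5-C7 and C1-O8. O5-C2 drops to a single bond, C4-C1 drops to a single bond, C7-O8 drops to a single bond, and C2-C4 rises to a double bond. The one group that is changed is the substituent on C2: the trifluoromethyl member carries a trifluoromethyl group there, and the isopropoxy member carries an isopropoxy group, joined to C2 through its oxygen. On each side of both reactions the group stands on C2, an atom whose bonds change. C2 is bonded to O5, one end of the new bond O5-C7.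

Lower means more negative or less positive, and a lower member is named only where the two differ by more than 1.0 kcal/mol; structures are not part of the comparison: reactants and products are those optimised at B3LYP-D3(BJ)/def2-SVP for both levels; for both members the reaction energy is taken between the separate, relaxed molecules of the two sides, right-hand side less left-hand side; the reaction energies compared are electronic ones, for the gas phase.

Taken at M06-2X/def2-TZVP, the reaction energy is -28.4 kcal/mol in the trifluoromethyl member's case and -17.4 kcal/mol in the isopropoxy member's; the difference comes to 11.0 kcal/mol, and the lower value belongs to the trifluoromethyl member.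

The reaction energies at ωB97M-V/def2-TZVP are -27.2 kcal/mol (the trifluoromethyl member) and -16.3 kcal/mol (the isopropoxy member): the trifluoromethyl member is lower in reaction energy by 10.9 kcal/mol.

Run the isopropoxy member's reaction forwards and the trifluoromethyl member's backwards, on paper: the energy of that exchange is the isopropoxy member's reaction energy less the trifluoromethyl member's.

From M06-2X/def2-TZVP to ωB97M-V/def2-TZVP, +1.2 kcal/mol is the shift of the trifluoromethyl member's reaction energy and +1.1 kcal/mol that of the isopropoxy member's; the difference reads +11.0 kcal/mol at M06-2X/def2-TZVP and +10.9 kcal/mol at ωB97M-V/def2-TZVP and so changes by 0.1 kcal/mol.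

Within the class (828 counted pairs from 470 reactions), this change of level shifts a reaction energy by 1.9 kcal/mol and the difference within a pair by 0.3 kcal/mol, median sizes; in eight pairs out of ten the difference changes by at most 0.5 kcal/mol; for the 571 pairs that can be ranked at M06-2X/def2-TZVP, the ranking at ωB97M-V/def2-TZVP is the same in 531, reversed in none and too close to call in 40; the pairs counted for the class include this pair.

In the case of one more pair from this class, carry the difference at M06-2X/def2-TZVP over unchanged; eight times out of ten the difference at ωB97M-V/def2-TZVP lies within 0.5 kcal/mol of that; in 531 of the 571 ranked pairs the lower member stays the same; a difference changes by 0.3 kcal/mol in the median, a reaction energy on its own shifts by 1.9 kcal/mol: at least twice as much; the 0.5 kcal/mol reflects how the differences scatter, not how accurate either level is.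

This pair: a change of 0.1 kcal/mol in the difference, within the 0.5 kcal/mol that covers eight pairs in ten; the ranking is the same both times: the trifluoromethyl member lies lower at M06-2X/def2-TZVP and at ωB97M-V/def2-TZVP.

How often such an estimate holds was counted on some computed cases of the class; for further cases it may hold less often.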